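How much does the barrier of this double hydrogen transfer depend on the kind of calculation, and what do I allow for on a next step like it?

Look at the groups on and next to the reacting atoms: in `[CH3:8][CH3:7].CC=[C:4]=[NH:2]>>[CH2:8]=[CH2:7].C/C=[CH:4]\[NH2:2]`, C7 and C8 are the two carbons of ethane, each bearing three hydrogens and the other carbon, and C4 is the central carbon of a ketenimine, flanked by N2 and by a carbon that carries one hydrogen and a methyl group. The class of this step gathers steps that start from two molecules, drawn from a public data set and recomputed alike, in each of which, as here, a carbon-hydrogen bond forms, a hydrogen-nitrogen bond forms, two carbon-hydrogen bonds break, a carbon-carbon single bond becomes a double bond and a carbon-nitrogen double bond becomes a single bond. The sorting looks at the changing bonds and at which of them share an atom, at nothing beyond in the molecules; the members hold up to 9 non-hydrogen atoms.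

Ethane is a saturated hydrocarbon, and both of its carbons react. C4 of the ketenimine bears no hydrogen and has a double bond to each neighbour, and N2 bears one hydrogen. The C7-H7 and C8-H8 bonds break, and the C4-H7 and N2-H8 bonds form. At the saddle point C4, H7, C7, C8, H8 and N2 form a ring of six atoms. C7-C8 rises to a double bond, giving ethene. N2-C4 drops to a single bond, giving an enamine with the former H7 on C4 and an amino group at N2, drawn cis to the methyl group across the carbon-carbon double bond.

Barriers from the separated molecules, in electronic energy, in the gas phase, on geometries optimised at B3LYP-D3(BJ)/def2-SVP. From B3LYP-D3(BJ)/def2-SVP to ωB97M-V/def2-TZVP this step's barrier goes from 44.6 kcal/mol to 53.4 kcal/mol: by +8.8 kcal/mol. Over 54 steps of the class, computed alike, that change has a median of +9.5 kcal/mol; its middle eight tenths run from +8.4 kcal/mol to +11.5 kcal/mol: this step lies inside that span. For a next step computed alike expect the barrier at ωB97M-V/def2-TZVP within 2.0 kcal/mol of its barrier at B3LYP-D3(BJ)/def2-SVP plus the class's median: eight of ten or more of the counted steps lay inside. If nothing is added, this step's barrier at B3LYP-D3(BJ)/def2-SVP is 8.8 kcal/mol off the one at ωB97M-V/def2-TZVP; the class's median added gives a sum of 54.1 kcal/mol, 0.7 kcal/mol away: within the allowance. This step belongs to the 54 steps counted.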